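Four bonds to keep track of in `CO[C:6]1=[CH:9][CH2:5][CH2:3][CH:11]=[C:7]1C.N#C/[CH:1]=[CH:2]\C#N>>CO[c:6]1[cH:9][cH:5][cH:3][cH:11][c:7]1C.N#C[CH2:1][CH2:2]C#N`: H5-C1 and H3-C2 are the two to make, H5-C5 and C3-H3 the two to break. The step drawn here, read from left to right, is a transfer of two hydrogens from a dihydroarene to an alkene, drawn as one step.

Left side, the dihydroarene: a six-membered carbon ring with a methoxy group and a methyl group on neighbouring ring carbons. Methoxy sits on C6, methyl on C7. From C6 the ring runs through C9, C5, C3 and C11 back to C7, with double bonds drawn at C6-C9 and C11-C7. C5 and C3 are adjacent methylene carbons, each carrying two hydrogens; H5 on C5 and H3 on C3 are the ones that move. The partner, the alkene, has two carbons, C1 and C2, joined by a double bond. Each of them carries one hydrogen and one cyano group, and the two cyano groups stand on the same side of C1-C2 as drawn.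

Right side, two molecules again. H5 passes from C5 to C1, and H3 passes from C3 to C2. C1-C2 drops to a single bond, which makes the open-chain product butanedinitrile, with C1 and C2 as methylene carbons between the two cyano groups. The ring product is a methoxy-methylbenzene, with one hydrogen each on C5 and C3. C5-C3, C5-C9, C3-C11 and C6-C7 gain double-bond character as bonds of the benzene ring. C6-C9 and C11-C7, drawn double on the left, are bonds of that same ring on the right.

The energies are electronic, in the gas phase; one set of geometries, optimised at B3LYP-D3(BJ)/def2-SVP, serves both levels; a reaction energy is the difference between the separate, relaxed molecules of the two sides. This step's reaction energy reads -39.1 kcal/mol at M06-2X/def2-TZVP and -38.4 kcal/mol at ωB97M-V/def2-TZVP; the shift is +0.7 kcal/mol. Over 42 counted steps of this class, shifts run from +0.4 kcal/mol to +0.8 kcal/mol in eight cases of ten, with a median of +0.6 kcal/mol; this step is among those counted and lies inside that span. With a further step of this class in hand, its reaction energy at M06-2X/def2-TZVP plus 0.6 kcal/mol stands for the one at ωB97M-V/def2-TZVP, allowing 0.2 kcal/mol, as far as that span reaches from the median; the margin tells how well the one level can stand in for the other in this class, not how accurate either is. Worked on this step, -39.1 kcal/mol plus 0.6 kcal/mol makes -38.5 kcal/mol; the calculation at ωB97M-V/def2-TZVP has -38.4 kcal/mol, a gap of 0.1 kcal/mol, inside the margin.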